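First glance, then: `C/[N:3]=[CH:8]/[O:7][C:6](=O)C1CC1>>C[N:3]([CH:8]=[O:7])[C:6](=O)C1CC1`. The forecaster thought at once of an acyl group moving from oxygen to nitrogen. As drawn, from left to right, this step is a Mumm rearrangement.

What can you read off the drawing? N3 carries a methyl group and a double bond to C8. C8 is joined to O7, and O7 is joined to C6, the carbonyl carbon that bears the cyclopropane ring. Going from left to right, N3-C6 forms and O7-C6 breaks. Meanwhile C8-O7 rises to a double bond and C8-N3 drops to a single bond. On the right side, N3 carries the methyl group, a formyl group and the cyclopropanecarbonyl group.

How hard should that be? The forecaster pictured a cyclic transition state built from N3, C8, O7 and C6. It expected C6 to be roughly tetrahedral there, with both bonds partial. The forecaster judged such a cycle to be costly to reach. It thought N3 would be a weak nucleophile, in the mistaken belief that its lone pair was conjugated into the imine, when that pair in fact lies in the imine's plane, orthogonal to the π bond. The forecaster argued that the position of the methyl group would spare any isomerization about the carbon-nitrogen double bond. It expected the cyclopropyl group to raise the barrier a little. It also expected the move to the amide-type arrangement to pull the barrier down. From these pulls the forecaster concluded with a single figure for the barrier.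

And the bonds at the saddle point? The forecaster reasoned that C6 would have to become nearly tetrahedral with both heteroatoms attached at once. It expected the two partial bonds to be of similar length, with the forming N3-C6 a little longer than the breaking O7-C6. It also expected the transition state to sit centrally between the two minima.

Now to the calculation. Its saddle point has a single imaginary frequency of 385i cm-1. Take the new bond, which stands in the product as N3-C6 measuring 1.42 Å at the product end of the path. The saddle point itself has N3-C6 measuring 1.92 Å at the transition state. The forecast of 1.95 Å for N3-C6 came out 0.03 Å too long, which counts as a hit.

On the other side you begin from O7-C6 measuring 1.39 Å at the reactant end of the path. The optimised saddle point has O7-C6 measuring 1.80 Å at the transition state. The forecast of 1.85 Å for O7-C6 came out 0.05 Å too long, which counts as a hit.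

What does all this cost? What follows is free energy (harmonic, 1 atm) at B3LYP-D3(BJ)/def2-SVP in the gas phase wherever nothing else is named, with each barrier counted from the reactant at its lowest located minimum. Over the whole step the calculation arrives at a -20.4 kcal/mol reaction energy in free energy (harmonic, 1 atm) between the separate, relaxed molecules of the two sides at B3LYP-D3(BJ)/def2-SVP in the gas phase. The climb to the saddle point comes out as a 20.9 kcal/mol barrier in free energy (harmonic, 1 atm) above the reactant at its lowest located minimum at B3LYP-D3(BJ)/def2-SVP in the gas phase. The blind forecast of 31.0 kcal/mol for the barrier in free energy (harmonic, 1 atm) above the reactant at its lowest located minimum at B3LYP-D3(BJ)/def2-SVP in the gas phase came out 10.1 kcal/mol too high.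

How far have the bonds come at that point? The bond orders are of Wiberg's kind, in the IAO basis and the charges are IAO charges. The computed structure has N3-C6 with a bond order of 0.41 at the transition state and O7-C6 with a bond order of 0.45. Around C8 you find C8-O7 with a bond order of 1.33 and C8-N3 with a bond order of 1.59. Set the charges on the leaving oxygen side by side: O7 with a charge of -0.32 e at the reactant end of the path, then O7 with a charge of -0.43 e at the transition state. For the carbonyl carbon you have C6 with a charge of 0.53 e at the reactant end of the path, then C6 with a charge of 0.50 e at the transition state.

And the motion across the saddle? Of the stretching of the two forming and breaking bonds in the imaginary mode, N3-C6 makes up 40%. Of the stretching of the two forming and breaking bonds in the imaginary mode, O7-C6 makes up 60%.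

Last comes the progress of the two bonds. N3-C6 stands at 38% of its change in bond order at the transition state. O7-C6 stands at 53% of its change in bond order. The two forming and breaking bonds have made 46% of their change in bond order on average, with a synchronicity of 0.84 at the transition state. The blind forecast that the transition state would be central holds: this is a central transition state.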